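`C[c:1]1[cH:4]o[c:9](O)[c:2]1C`

The bonds of this step change among C1, C2, C4 and C9; at the saddle point, C9 and C4 form a ring of three with the oxygen between them, and the new bond C9-C4 closes it. The starting material `Cc1coc(O)c1C` is a five-membered ring of four carbons and one oxygen; with labels it reads `C[c:1]1[cH:4]o[c:9](O)[c:2]1C`. C9 bears the hydroxyl group, C4 bears a hydrogen, and both are joined to the ring oxygen. C1 and C2 each carry a methyl group. In the product `C[C:1]1=[C:2](C)[C@:9]2(O)O[C@@H:4]21`, C9 and C4 are bonded directly, so the oxygen now bridges two bonded carbons in a three-membered ring, fused to a four-membered carbon ring made of C1, C2, C9 and C4. The whole change is `C[c:1]1[cH:4]o[c:9](O)[c:2]1C>>C[C:1]1=[C:2](C)[C@:9]2(O)O[C@@H:4]21`.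

The saddle point and the minima on both sides of it were optimised at B3LYP-D3(BJ)/def2-SVP in the gas phase. The other levels considered are single points on those geometries. Two questions are open for this case. How high is the barrier of the ring closure? And by how much does that number move when the level is changed while the geometries are kept?

A convention comes before any energy: unless something else is named, an energy here is an electronic energy at B3LYP-D3(BJ)/def2-SVP in the gas phase, and a barrier is counted from the minimum at the reactant end of the path.

The shifts are taken before the barriers. The step from the geometry's own level to the same treatment with the dispersion term removed is covered by a separate statement of the calculation: at B3LYP-D3(BJ)/def2-SVP, in electronic energy, the D3(BJ) dispersion term moves the barrier, counted from the minimum at the reactant end of the path, by 0.6 kcal/mol, which counts as about the same. Next comes the change to the other level, where, set against B3LYP-D3(BJ)/def2-SVP, M06-2X/def2-TZVP//B3LYP-D3(BJ)/def2-SVP lowers the barrier, counted from the minimum at the reactant end of the path, by 1.5 kcal/mol, both in electronic energy in the gas phase.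

With the shifts stated, the barriers themselves can be set side by side, and the calculation gives them as follows in the order of levels used above: on the geometries optimised at B3LYP-D3(BJ)/def2-SVP, the saddle point's and those of the minima on both sides, the barrier in electronic energy above the minimum at the reactant end of the path in the gas phase comes to 90.9 kcal/mol at B3LYP-D3(BJ)/def2-SVP, 90.3 kcal/mol at B3LYP/def2-SVP and 89.4 kcal/mol at M06-2X/def2-TZVP.

The reaction energies complete the case, again level by level. The calculation gives a 65.3 kcal/mol reaction energy in electronic energy between the minima at the two ends of the path at B3LYP-D3(BJ)/def2-SVP in the gas phase. Next to it stands a 64.4 kcal/mol reaction energy in electronic energy between the minima at the two ends of the path at B3LYP/def2-SVP//B3LYP-D3(BJ)/def2-SVP in the gas phase. For the remaining level the calculation gives a 61.2 kcal/mol reaction energy in electronic energy between the minima at the two ends of the path at M06-2X/def2-TZVP//B3LYP-D3(BJ)/def2-SVP in the gas phase.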